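`Clc1ccccc1-[n:2]1[n:7][n:8][c:4](-c2ccccc2)[n:5]1`

The bonds to make and break all lie among N2, N7, N8, C4 and N5 in `Clc1ccccc1-[n:2]1[n:7][n:8][c:4](-c2ccccc2)[n:5]1>>Clc1ccccc1[N-:2][N+:5]#[C:4]c1ccccc1.[N:7]#[N:8]`. As drawn, from left to right, this step is a loss of dinitrogen from a 2,5-disubstituted tetrazole to a nitrile imine. C4-N8 breaks and N2-N7 breaks: that makes two bonds lost, both of them in the ring. No bond forms between atoms that are unbonded in the reactant.

The reactant `Clc1ccccc1-[n:2]1[n:7][n:8][c:4](-c2ccccc2)[n:5]1` is a five-membered ring of four nitrogens and one carbon. Going round it, the atoms run N2, N7, N8, C4, N5 and back to N2. N2 carries an ortho-chlorophenyl group, with the chlorine on the aryl carbon next to the one bonded to N2. C4 carries a plain phenyl group. N5, N7 and N8 carry no substituent and no hydrogen. Along the ring, the two substituted atoms are separated by N5 on one side and by the pair N7 and N8 on the other. That pair is what the two breaking bonds cut out of the ring.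

The pair comes away as dinitrogen, `[N:7]#[N:8]`, where N7-N8 is drawn as a triple bond. The other three ring atoms remain as the open chain of the nitrile imine `Clc1ccccc1[N-:2][N+:5]#[C:4]c1ccccc1`. In that chain C4-N5 is drawn as a triple bond, N5 bears a formal positive charge and N2 a formal negative charge, while each aryl group stays on its own atom.

Gas phase, electronic energies, barriers from the reactant at its lowest located minimum; the geometries come from B3LYP-D3(BJ)/def2-SVP. This step's barrier is 42.3 kcal/mol at M06-2X/def2-TZVP and 44.8 kcal/mol at ωB97M-V/def2-TZVP: it moves by +2.5 kcal/mol. Among the 125 steps of its class computed alike the median move is +1.2 kcal/mol; between +0.7 kcal/mol and +1.9 kcal/mol lie eight of ten: this step lies over the upper end of that span. In eight of ten or more of these steps the class's median, added to the barrier at M06-2X/def2-TZVP, gave the barrier at ωB97M-V/def2-TZVP to within 0.7 kcal/mol: on a next step of the class computed alike allow for that much. Tried on this step: 43.5 kcal/mol expected, 44.8 kcal/mol found at ωB97M-V/def2-TZVP: off by 1.3 kcal/mol, outside the allowance.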